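How high is the barrier to turning an amide about its carbon-nitrogen bond? I have two molecules to weigh, and I begin with what I can see. The neural network potential OrbMol v2 gave energies and coordinates. The first drawing is case A: `c1(C(F)(F)F)ccc(/C(O)=C(\C#N)[C:2]([NH:3][c:5]2ccc(Oc3ccc(cc3)Cl)c(Cl)c2)=[O:4])cc1`. I find the moving bond, C2-N3. C2 carries the carbonyl oxygen O4. N3 carries H3 and the ring carbon C5. That benzene ring bears a chlorine atom and a chlorophenoxy group. The third neighbour of C2 is an alkene carbon with a cyano group, and its partner in the double bond holds a hydroxyl group and a benzene ring with a trifluoromethyl group. The second drawing is case B: `c1[c:12](ccc(Cl)c1)[C:11]([NH:10][c:7]1[cH:6]c(nc(-c2ccccc2)n1)-c1ccccc1)=[O:9]`. Here the moving bond is C11-N10. C11 carries the carbonyl oxygen O9 and also C12, a carbon of a chlorobenzene ring. N10 carries H10 and C7, a carbon of a pyrimidine ring with phenyl groups on it. In each the step is a rotation around the carbon-nitrogen bond in an N-aryl amide. Both axes look alike at the core: a carbonyl carbon, then a nitrogen with one hydrogen and an aromatic ring. They differ at the edges. Case A has an alkene carbon on the carbonyl side and a benzene ring on nitrogen. Case B has a benzene ring on the carbonyl side and a pyrimidine ring on nitrogen.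

I follow case A first. Which group shares the side of the oxygen? The side of O4 of case A is held by C5 at the start and by H3 at the end. What does the axis do? C2-N3 of case A moves from 1.35 Å through 1.43 Å in the transition structure to 1.36 Å. Does a neighbouring bond join in? A turn about N3-C5 of case A comes with the motion. Now I want the energy. Gas-phase electronic energy is meant, measured from the starting minimum. I find a climb of 18.2 kcal/mol to the saddle point for case A. One starting conformer of each molecule was followed. And the far minimum? The end of case A lies 6.0 kcal/mol above the start. The potential was trained to match ωB97M-V with def2-TZVPD.

I turn to case B and read it step by step. Which groups sit beside O9? C7 and H10 of case B trade places: C7 is on the side of O9 at the start, H10 at the end. At the transition state C7 and H10 of case B straddle the carbonyl plane and lean toward O9. What do the torsions read? The dihedral angle O9-C11-N10-H10 of case B reads 75° at the transition state, against about 170° at the start and about 15° at the end. At the transition state the torsion O9-C11-N10-C7 of case B comes to -66°; it is about -5° at the start and about -160° at the end. Does the axis stretch here too? C11-N10 of case B goes from 1.37 Å at the start to 1.44 Å in the transition state and to 1.38 Å at the end. How does N10 sit? At the start the angle sum at N10 of case B is 360°, at the saddle point about 350°, at the end 360°. And the bonds around the carbonyl carbon? C11-O9 of case B goes from 1.21 Å at the start to 1.20 Å at the saddle point and to 1.21 Å at the end. C11-C12 of case B goes from 1.50 Å at the start to 1.48 Å at the saddle and to 1.50 Å at the end. Does the pyrimidine ring stay put? At the start the twist about N10-C7 (zero when flat) of case B is about 5°, at the saddle point about 25°, at the end about 15°. C11-C12 of case B turns as well on the way. I go back to the energy. I count a 12.9 kcal/mol barrier for case B and 9.5 kcal/mol for the reverse step of case B. The second minimum of case B sits 3.4 kcal/mol above the first. Each molecule has a single computed transition state here, and others may exist.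

I set the pair side by side. From case B to case A the barrier goes up by 5.3 kcal/mol. I look back at the drawings, at the ring on each nitrogen and the group on each carbonyl carbon. These are different molecules, so a gap in barrier need not come from the axis alone.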